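Drawn as `c1cncc([N+:9](=[CH2:2])[CH-:5]/[CH:10]=[CH:7]\[CH3:6])c1>>c1cncc([N:9]([CH3:2])/[CH:5]=[CH:10]\[CH:7]=[CH2:6])c1`, the reactant carries three groups on N9: a pyridine ring, joined through a ring carbon meta to the ring nitrogen; the methylene carbon C2, double-bonded to N9; and the chain carbon C5, which bears one hydrogen. N9 has a formal positive charge and C5 a formal negative charge. Next along the chain from C5 comes C10, double-bonded to C7, and C7 bears the methyl carbon C6, which holds H6 among its three hydrogens.

As drawn, from left to right, this step is a [1,6] shift of hydrogen from a methyl group, cis to the dipole on the far carbon of the vinyl group, to the methylene end of a vinyl azomethine ylide, giving an N-methyl-1-aminodiene.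

The C6-H6 bond breaks and the H6-C2 bond forms, across the chain and N9. N9-C2 drops to a single bond. C10-C5 rises to a double bond. C7-C10 drops to a single bond. C6-C7 rises to a double bond. What is new in the product: C2 is a methyl carbon on a neutral N9, C5 bears its hydrogen within a double bond to C10, and C6 is a terminal methylene.

On geometries from B3LYP-D3(BJ)/def2-SVP throughout: electronic energies in the gas phase, with barriers from the reactant at its lowest located minimum. 7.3 kcal/mol at B3LYP/def2-SVP, 5.2 kcal/mol at B3LYP-D3(BJ)/def2-SVP: this step's barrier moves by -2.1 kcal/mol between the two. In its class, 127 steps computed alike, the same change comes to -1.5 kcal/mol in the median and to between -2.2 kcal/mol and -0.2 kcal/mol in eight of ten: this step lies inside that span. The class's median added to the barrier at B3LYP/def2-SVP estimates the barrier at B3LYP-D3(BJ)/def2-SVP for a next step computed alike, 1.3 kcal/mol being the allowance: no fewer than eight of ten counted steps lay within the allowance. By themselves this step's two barriers differ by 2.1 kcal/mol; the sum with the median, 5.8 kcal/mol, is 0.6 kcal/mol off, within the allowance. This step belongs to the 127 steps counted.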